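`[Cl:8][C:7][Cl:9].CC(C)CC(C)(C)[C:2]#[CH:3]`

Two chlorine atoms, Cl8 and Cl9, sit on C7; the alkyne carbon C2 carries a carbon bearing two methyl groups and an isobutyl group, and the other alkyne carbon, C3, bears one hydrogen: `[Cl:8][C:7][Cl:9].CC(C)CC(C)(C)[C:2]#[CH:3]>>CC(C)CC(C)(C)[C:2]1=[CH:3][C@@:7]1([Cl:8])[Cl:9]`.

As drawn, from left to right, this step is an addition of a singlet carbene to an alkyne (a cyclopropene forms).

On the left stand two molecules. The carbene `[Cl:8][C:7][Cl:9]` is dichlorocarbene, a lone carbon, C7, bonded to its two chlorines and to nothing else. The alkyne `[CH:3]#[C:2]C(C)(C)CC(C)C` has its triple bond at the end of the chain, with C3 as the terminal carbon. On the right stands one molecule, `CC(C)CC(C)(C)[C:2]1=[CH:3][C:7]1([Cl:8])[Cl:9]`, built round a three-membered ring. C7-C3 and C7-C2 are the new bonds, and they tie the carbene carbon to each alkyne carbon. None of the bonds drawn on the left is gone altogether; what is gone is one of the three links between C2 and C3, drawn triple on the left and double on the right, as a side of the ring.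

Only the level of the energy changes: the geometries are those of B3LYP-D3(BJ)/def2-SVP; reaction energies are differences between the separate, relaxed molecules of the two sides; the energies are electronic, in the gas phase.

The reaction energy of this step is -71.6 kcal/mol at M06-2X/def2-TZVP, -69.0 kcal/mol at ωB97M-V/def2-TZVP: the reaction energy shifts by +2.6 kcal/mol.

Over 239 counted steps of this class, the median shift is +2.7 kcal/mol, with eight of ten between +1.9 kcal/mol and +3.4 kcal/mol; this step, one of those counted, lies inside that span.

Given a further step of the class, the class's rule gives its reaction energy at ωB97M-V/def2-TZVP as the one at M06-2X/def2-TZVP plus 2.7 kcal/mol, give or take 0.8 kcal/mol (how far the span above reaches from its median); the margin is on the shift between the two levels alone, not on how accurate either level is.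

Applied to this step, the rule turns -71.6 kcal/mol into -68.9 kcal/mol (plus 2.7 kcal/mol); the calculation at ωB97M-V/def2-TZVP has -69.0 kcal/mol, a gap of 0.1 kcal/mol, inside the margin.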